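In `c1cc([C:6]2=[CH:2][CH2:1]O[CH2:3]2)co1>>c1cc(-[c:6]2[cH:2][cH:1]o[cH:3]2)co1.[H][H]`, the hydrogens H1 and H3 sit on two ring methylene carbons, C1 and C3, and the ring oxygen stands between these two carbons. The step drawn here, read from left to right, is a loss of dihydrogen from a five-membered ring (a 1,4-elimination across the ring).

The reactant, `[CH:2]1=[C:6](c2ccoc2)[CH2:3]O[CH2:1]1`, is a dihydrofuran: a ring of five atoms, one oxygen and four carbons, with one carbon-carbon double bond, C6-C2. C1 bears H1 and one further hydrogen, and it is bonded to the ring oxygen and to C2. C3 bears H3 and one further hydrogen, and it is bonded to the ring oxygen and to C6. C2 carries a single hydrogen. C6 carries no hydrogen; its substituent is a furan ring, attached through a ring carbon that is one atom removed from the furan oxygen. Each of C1 and C3 therefore has the ring oxygen on one side and a doubly bonded ring carbon on the other, and the furan substituent stands on the neighbour of C3, two bonds away from H3.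

The products are `c1cc(-[c:6]2[cH:2][cH:1]o[cH:3]2)co1`, two furan rings joined by a single bond between ring carbons, and dihydrogen, `[H][H]`. Two bonds break, H3-C3 and C1-H1, and one bond forms, H3-H1, which joins the hydrogen from C3 to the hydrogen from C1. No bond between heavy atoms is made or cut: the ring keeps its five atoms, and the furan substituent stays on C6. What changes in the ring is the order of its carbon-carbon bonds. C3-C6 gains double-bond character, C2-C1 gains double-bond character, and C6-C2 drops to a single bond. In a Kekulé drawing, the reactant ring holds one carbon-carbon double bond and the product ring holds two, with the single bond C6-C2 between them. C1 and C3 each end with one hydrogen, and the former dihydrofuran ring is now a furan ring, the same kind of ring as its substituent.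

A bond's progress is the share made of its change in Wiberg bond order from end to end of the path; the energies, electronic, in the gas phase, at B3LYP-D3(BJ)/def2-SVP, count from the minimum at the reactant end of the path. 51.2 kcal/mol is the barrier, +12.2 kcal/mol the reaction energy. The saddle point has H3-H1 at 1.06 Å (bond order 0.42), H3-C3 at 1.50 Å (bond order 0.47) and C1-H1 at 1.52 Å (bond order 0.45). The 128 steps of its class, computed alike, have a median of 47% for how far the three forming and breaking bonds have come at the saddle point, and eight of ten lie between 45% and 55%; here it is 48% on the mean: this step lies inside that span. Halved at the median of their reaction energies, +10.1 kcal/mol, these steps show a median of 45% at the saddle points of the less uphill half and of 48% in the other half: in this class the bonds have come less far at the saddle points of the less uphill steps; this step is of the more uphill half. Its class beside two others computed alike, in the order of their median reaction energies; each gives that median and the median of how far the bonds have come at the saddle points: a 1,3-dipolar cycloaddition of a sulfine (a thiocarbonyl oxide) to an alkyne, 405 steps: -57.5 kcal/mol, 30%; a [3,3]-sigmatropic rearrangement of an allylic imidate to an amide (the Overman type), 90 steps: -19.1 kcal/mol, 45%; this step's class, 128 steps: +10.1 kcal/mol, 47%. Within 8 points of the median of this step's class: there lie eight of ten or more of its steps, and so much a next step of the class has to allow for; less far the less uphill that next step is. At the more reliable ωB97M-V/def2-TZVP the median reaction energy for the 1,3-dipolar cycloaddition of a sulfine to an alkyne would be about -50 kcal/mol in place of -57.5 kcal/mol.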